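`CO[C:5](=[CH2:9])[O:6][CH2:8][C:4](c1cccc(F)c1)=[CH2:2]`

Two bonds define this step: C9-C2 forms and O6-C8 breaks. The reactant `[CH2:9]=[C:5](OC)[O:6][CH2:8][C:4](=[CH2:2])c1cccc(F)c1` carries a methylene end, C9, on the carbon C5, which also bears a methoxy group and O6. O6 is linked through the methylene C8 to C4, and C4 holds the fluorophenyl ring and the second methylene end, C2. In the same step C5-O6 rises to a double bond, C8-C4 rises to a double bond, C9-C5 drops to a single bond and C4-C2 drops to a single bond. What results is the methyl ester `C=C(CCC(=O)OC)c1cccc(F)c1`. At the saddle point the reacting atoms form a ring of six atoms, in a chair shape.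

The structures of the saddle point and of the minima on both sides were optimised at B3LYP-D3(BJ)/def2-SVP; every other level enters as a single point on those structures. How does the barrier of this one rearrangement differ from level to level? And what does each level give for the reaction energy?

The convention comes first: the level is B3LYP-D3(BJ)/def2-SVP in the gas phase and the energies are given in electronic energy, unless something else is named; a barrier is counted from the reactant at its lowest located minimum.

The shifts are taken in the order of the level names. To begin, set against B3LYP-D3(BJ)/def2-SVP, B3LYP-D3(BJ)/def2-TZVP//B3LYP-D3(BJ)/def2-SVP lowers the barrier, counted from the reactant at its lowest located minimum, by 1.3 kcal/mol, both in electronic energy in the gas phase. For the next level, set against B3LYP-D3(BJ)/def2-SVP, PBE0-D3(BJ)/def2-SVP//B3LYP-D3(BJ)/def2-SVP raises the barrier, counted from the reactant at its lowest located minimum, by 2.1 kcal/mol, both in electronic energy in the gas phase. Then, set against B3LYP-D3(BJ)/def2-SVP, ωB97M-V/def2-TZVP//B3LYP-D3(BJ)/def2-SVP raises the barrier, counted from the reactant at its lowest located minimum, by 4.1 kcal/mol, both in electronic energy in the gas phase. Two levels remain. For one of them, set against B3LYP-D3(BJ)/def2-SVP, ωB97X-D/6-311+G(d,p)//B3LYP-D3(BJ)/def2-SVP raises the barrier, counted from the reactant at its lowest located minimum, by 3.4 kcal/mol, both in electronic energy in the gas phase. For the other, set against B3LYP-D3(BJ)/def2-SVP, ωB97X-D/def2-TZVP//B3LYP-D3(BJ)/def2-SVP raises the barrier, counted from the reactant at its lowest located minimum, by 4.3 kcal/mol, both in electronic energy in the gas phase.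

As for the barriers themselves, keeping the structures of the saddle point and of the minima on both sides as B3LYP-D3(BJ)/def2-SVP gave them, the barrier in electronic energy above the reactant at its lowest located minimum in the gas phase is 18.6 kcal/mol at B3LYP-D3(BJ)/def2-SVP, 17.3 kcal/mol at B3LYP-D3(BJ)/def2-TZVP, 20.8 kcal/mol at PBE0-D3(BJ)/def2-SVP, 22.7 kcal/mol at ωB97M-V/def2-TZVP, 22.1 kcal/mol at ωB97X-D/6-311+G(d,p) and 22.9 kcal/mol at ωB97X-D/def2-TZVP.

The reaction energies are a separate matter. The optimisation level yields a -36.1 kcal/mol reaction energy in electronic energy between the separate, relaxed molecules of the two sides at B3LYP-D3(BJ)/def2-SVP in the gas phase. The single points give a -36.5 kcal/mol reaction energy in electronic energy between the separate, relaxed molecules of the two sides at B3LYP-D3(BJ)/def2-TZVP//B3LYP-D3(BJ)/def2-SVP in the gas phase and a -37.4 kcal/mol reaction energy in electronic energy between the separate, relaxed molecules of the two sides at PBE0-D3(BJ)/def2-SVP//B3LYP-D3(BJ)/def2-SVP in the gas phase. Next comes a -37.0 kcal/mol reaction energy in electronic energy between the separate, relaxed molecules of the two sides at ωB97M-V/def2-TZVP//B3LYP-D3(BJ)/def2-SVP in the gas phase. The series closes with a -39.4 kcal/mol reaction energy in electronic energy between the separate, relaxed molecules of the two sides at ωB97X-D/6-311+G(d,p)//B3LYP-D3(BJ)/def2-SVP in the gas phase and a -38.3 kcal/mol reaction energy in electronic energy between the separate, relaxed molecules of the two sides at ωB97X-D/def2-TZVP//B3LYP-D3(BJ)/def2-SVP in the gas phase.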